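`O=[N+]([O-])[C@@H]1C[C@H:6]2[N:9]=[N:8][C@@H:5]1[CH:2]=[N:1]2>>O=[N+]([O-])[C@@H]1C[CH:6]=[N:1][CH:2]=[CH:5]1.[N:8]#[N:9]`

`C1C[C@H:6]2[N:9]=[N:8][C@@H:5]1[CH:2]=[N:1]2>>C1C[CH:6]=[N:1][CH:2]=[CH:5]1.[N:8]#[N:9]`

The two reactions drawn here belong to one class: read from left to right, each is a retro-Diels-Alder loss of dinitrogen from the bridged adduct of an azine and an alkene or allene.

The nitro member and the hydrogen member share one bicyclic skeleton, in which the bridgehead carbons C5 and C6 are joined by three bridges of two atoms each. The first bridge is the nitrogen pair N8-N9, drawn with a double bond, with N8 on C5 and N9 on C6. The second is C2-N1, also drawn with a double bond, with C2 on C5 and N1 on C6. The third consists of two unlabelled carbons. In both members, C5-N8 and N9-C6 break, and no bond forms between atoms that were previously unbonded. In the same step, N8-N9 rises to a triple bond, C5-C2 and C6-N1 each rise to a double bond, and N1-C2 drops to a single bond. The one changed group stands on the unlabelled carbon bonded to C5: the nitro member carries a nitro group there, and the hydrogen member carries a hydrogen atom. This carbon is next to a reacting atom and is itself outside the reacting set, and the methylene carbon beside it is bonded to C6. The products are dinitrogen and a six-membered ring containing one nitrogen atom and two double bonds.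

Every barrier below is an electronic energy in the gas phase; two barriers that lie 1.0 kcal/mol or less apart count as too close to call; both members' barriers are counted from the reactant at its lowest located minimum; no structure is optimised anew for either level: the geometries are those of B3LYP-D3(BJ)/def2-SVP.

At B3LYP-D3(BJ)/def2-SVP, the nitro member has a barrier of 6.6 kcal/mol and the hydrogen member one of 7.7 kcal/mol, a gap of 1.1 kcal/mol with the nitro member as the lower.

The nitro member's barrier stands at 5.3 kcal/mol and the hydrogen member's at 6.6 kcal/mol at B3LYP-D3(BJ)/def2-TZVP, a gap of 1.3 kcal/mol with the nitro member as the lower.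

The nitro member's barrier moves by -1.3 kcal/mol from B3LYP-D3(BJ)/def2-SVP to B3LYP-D3(BJ)/def2-TZVP, the hydrogen member's by -1.1 kcal/mol; the gap between the two, counted as the hydrogen member's barrier less the nitro member's, changes from +1.1 kcal/mol to +1.3 kcal/mol, by 0.2 kcal/mol.

Taking the counted pairs of the class together, 416 pairs of 385 reactions, by size, the median move is 1.3 kcal/mol for a barrier and 0.1 kcal/mol for a gap, and eight gaps of ten move by 0.3 kcal/mol or less; taken over the 71 pairs whose gap is called at B3LYP-D3(BJ)/def2-SVP: the same order at B3LYP-D3(BJ)/def2-TZVP in 55, the other order in none, too close to call in 16; the class's count takes in this pair too.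

For a further pair of this class, the gap at B3LYP-D3(BJ)/def2-SVP carries over to B3LYP-D3(BJ)/def2-TZVP as it is, within 0.3 kcal/mol in eight cases of ten; against a gap's 0.1 kcal/mol, a barrier's own median move is 1.3 kcal/mol: twice as much or more; what is counted is what the change of level does to a pair's gap, not the error of either level.

Here the gap moves by 0.2 kcal/mol, which is within the allowance of 0.3 kcal/mol; and the order stands: the lower barrier is the nitro member's at B3LYP-D3(BJ)/def2-SVP and at B3LYP-D3(BJ)/def2-TZVP.

How often such an estimate holds was counted on some computed cases of the class; for further cases it may hold less often.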